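Look with me at the ring of five reacting atoms at the saddle point of this step, `N#CC[N:3]=[N+:1]=[N-:8].CC(=O)C1=CC(=O)[CH:7]=[CH:5]C1=O>>CC(=O)C1=CC(=O)[C@@H:7]2[N:8]=[N:1][N:3](CC#N)[C@@H:5]2C1=O`: N3, N1, N8, C7 and C5. The step drawn here, read from left to right, is a 1,3-dipolar cycloaddition of an azide to an alkene. What can you read off the drawing? N3 is the azide nitrogen that carries the methylene with the cyano group, N8 is the end nitrogen, and N1 stands between them. C5 and C7 are the two carbons of a ring double bond in the six-membered ring of the other reactant, and the acetyl group stands on the other ring double bond. Two bonds form, N3-C5 and N8-C7. C5-C7 drops to a single bond, and N3-N1 drops to a single bond as well.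

You need a level for any of this. The saddle point and the minima on both sides were optimised at B3LYP-D3(BJ)/def2-SVP in the gas phase, and each other level you meet today is a single point on those geometries. Two questions stand open. What does each of the other levels do to the barrier? And how high is the barrier at each level? Unless the sentence names something else, read every energy as electronic energy at B3LYP-D3(BJ)/def2-SVP in the gas phase and every barrier as measured from the separated molecules.

Shifts come first, taken one level at a time. As for the first of the two single-point levels, with B3LYP-D3(BJ)/def2-SVP as the reference, M06-2X/def2-TZVP//B3LYP-D3(BJ)/def2-SVP gives a barrier, counted from the separated molecules, that is 8.5 kcal/mol higher, in electronic energy in the gas phase. As for the second, with B3LYP-D3(BJ)/def2-SVP as the reference, ωB97X-D/def2-SVP//B3LYP-D3(BJ)/def2-SVP gives a barrier, counted from the separated molecules, that is 3.2 kcal/mol higher, in electronic energy in the gas phase.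

Now the barriers themselves, in the same order. Start at the geometry's own level, where the calculation finds a barrier of 10.1 kcal/mol above the separated molecules, in electronic energy at B3LYP-D3(BJ)/def2-SVP in the gas phase. The first single point carries a barrier of 18.6 kcal/mol above the separated molecules, in electronic energy at M06-2X/def2-TZVP//B3LYP-D3(BJ)/def2-SVP in the gas phase. The second brings a barrier of 13.3 kcal/mol above the separated molecules, in electronic energy at ωB97X-D/def2-SVP//B3LYP-D3(BJ)/def2-SVP in the gas phase.

What of the other end of the path, the product `CC(=O)C1=CC(=O)[C@@H]2N=NN(CC#N)[C@@H]2C1=O` against the two reactants? At the geometry's own level you get a -21.8 kcal/mol reaction energy between the separate, relaxed molecules of the two sides, in electronic energy at B3LYP-D3(BJ)/def2-SVP in the gas phase. The first single point comes to a -20.0 kcal/mol reaction energy between the separate, relaxed molecules of the two sides, in electronic energy at M06-2X/def2-TZVP//B3LYP-D3(BJ)/def2-SVP in the gas phase. The second comes to a -28.9 kcal/mol reaction energy between the separate, relaxed molecules of the two sides, in electronic energy at ωB97X-D/def2-SVP//B3LYP-D3(BJ)/def2-SVP in the gas phase.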